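`C[c:4]1[n:5][n:10][cH:11][n:9][n:8]1.C1CC1[CH:2]=[CH2:7]>>C[C@@:4]12[N:5]=[N:10][C@@H:11]([N:9]=[N:8]1)[CH2:7][C@H:2]2C1CC1`

`C[c:4]1[n:5][n:10][cH:11][n:9][n:8]1.FC(F)(F)C(F)(F)[CH:2]=[CH2:7]>>C[C@@:4]12[N:5]=[N:10][C@@H:11]([N:9]=[N:8]1)[CH2:7][C@H:2]2C(F)(F)C(F)(F)F`

The pair shown is made of two reactions of a single class: each time, from left to right as drawn, a Diels-Alder reaction of an azine with an alkene or allene.

The single change between the two structures lies on C2: the cyclopropyl member carries a cyclopropyl group there, and the pentafluoroethyl member carries a pentafluoroethyl group. The left-hand side of each reaction holds two separate molecules. One is the azine, a six-membered ring running through C4, N5, N10, C11, N9 and N8, with a methyl group on C4 and a hydrogen on C11. The other is the alkene, whose C2-C7 double bond links C2 to a methylene end, C7. The right-hand side of each reaction holds one molecule. It has two bonds that the left-hand side lacks, C4-C2 and C11-C7. No pair of bonded atoms is parted. C2-C7 drops to a single bond. N5-N10 and N8-N9 each rise to a double bond. C4-N5, C4-N8, N9-C11 and N10-C11 each drop to a single bond. C4 and C11 are thus the bridgeheads of a bicyclic skeleton with three two-atom bridges: N5-N10, N8-N9 and C2-C7. On both sides the changed group stands directly on C2, an atom whose bonds change. On the left, C2 is an alkene carbon; on the right, it is a ring carbon bonded to C4 and C7. The cyclopropyl group is attached through a carbon of its three-membered ring. The pentafluoroethyl group is attached through its carbon with two fluorines, and its trifluoromethyl end stands further off.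

One definition serves both members: right-hand side less left-hand side, taken between the separate, relaxed molecules of the two sides; structures are not part of the comparison: reactants and products are those optimised at B3LYP-D3(BJ)/def2-SVP for both levels; the reaction energies compared are electronic ones, for the gas phase; reaction energies are ranked with their signs, the more negative being the lower, and not ranked at 1.0 kcal/mol or less apart. At M06-2X/def2-TZVP the reaction energy of the cyclopropyl member is -23.3 kcal/mol and that of the pentafluoroethyl member -20.4 kcal/mol: the cyclopropyl member is lower in reaction energy by 2.9 kcal/mol. Taken at ωB97M-V/def2-TZVP, the reaction energy is -25.9 kcal/mol in the cyclopropyl member's case and -23.0 kcal/mol in the pentafluoroethyl member's; the cyclopropyl member's reaction energy is the lower of the two, by 2.9 kcal/mol. On paper, the pentafluoroethyl member's reaction forwards and the cyclopropyl member's backwards add up to an exchange, whose energy is the pentafluoroethyl member's reaction energy less the cyclopropyl member's. On going from M06-2X/def2-TZVP to ωB97M-V/def2-TZVP the reaction energy of the cyclopropyl member shifts by -2.6 kcal/mol, the one of the pentafluoroethyl member by -2.6 kcal/mol; the difference is +2.9 kcal/mol both times: unchanged to the tenth. The count for this class covers 319 pairs built from 277 reactions: the median sizes are 2.9 kcal/mol for the shift of a reaction energy and 0.3 kcal/mol for the change of a difference; in eight pairs out of ten the change stays at 0.7 kcal/mol or less; 234 pairs can be ranked at M06-2X/def2-TZVP, and at ωB97M-V/def2-TZVP the ranking is unchanged in 206, reversed in none and lost, as too close, in 28; this pair was itself counted for the class. For one more pair from the class, take the difference at ωB97M-V/def2-TZVP to be its value at M06-2X/def2-TZVP: within 0.7 kcal/mol of that value eight times out of ten; in 206 of the 234 ranked pairs the lower member stays the same; for a single reaction energy the median shift is 2.9 kcal/mol: at least twice a difference's 0.3 kcal/mol; the 0.7 kcal/mol reflects how the differences scatter, not how accurate either level is. The rule holds exactly here: the difference is the same to the tenth at both settings; the ranking is the same both times: the cyclopropyl member lies lower at M06-2X/def2-TZVP and at ωB97M-V/def2-TZVP.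

How often such an estimate holds was counted on some computed cases of the class; for further cases it may hold less often.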